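Start with the bonds in `COC(OC)[N+:1]([BH3-:3])=[CH2:2]>>COC(OC)[N:1]([BH2:3])[CH3:2]`: H3-C2 forms and B3-H3 breaks. Count the hydrogens on each side and you see that B3 carries three on the left and two on the right, while C2 carries two on the left and three on the right. What happens to C2-N1? It drops to a single bond. On the left, N1 carries a formal plus and B3 a formal minus; the right side has neither. The step drawn here, read from left to right, is a hydride shift from boron to carbon in the Lewis adduct of a borane and an imine. The step starts from the Lewis adduct of the borane and the imine, and the B-N bond stays; the saddle point and the path are computed here for that adduct alone, in the gas phase.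

So what do you want to know? How high is the barrier, what is the reaction energy, and how far do those two numbers differ from one level to the next? The saddle point and the minima on both sides were optimised at B3LYP-D3(BJ)/def2-SVP, and every other level you meet here is a single point on those geometries. The setting, unless another is named: electronic energy, B3LYP-D3(BJ)/def2-SVP, the gas phase, with a barrier measured from the reactant at its lowest located minimum.

How high, then? The step has a barrier that comes to 27.2 kcal/mol above the reactant at its lowest located minimum, in electronic energy at B3LYP-D3(BJ)/def2-SVP in the gas phase. For the two ends you get a reaction energy of -33.6 kcal/mol between the reactant and the product, each at its lowest located minimum, in electronic energy at B3LYP-D3(BJ)/def2-SVP in the gas phase.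

What does B3LYP/def2-SVP give on these geometries? The calculation finds a barrier that comes to 27.2 kcal/mol above the reactant at its lowest located minimum, in electronic energy at B3LYP/def2-SVP//B3LYP-D3(BJ)/def2-SVP in the gas phase. Beside it you read a reaction energy of -33.9 kcal/mol between the reactant and the product, each at its lowest located minimum, in electronic energy at B3LYP/def2-SVP//B3LYP-D3(BJ)/def2-SVP in the gas phase. At B3LYP-D3(BJ)/def2-SVP, in electronic energy, the D3(BJ) dispersion term moves the barrier, counted from the reactant at its lowest located minimum, by 0.0 kcal/mol: the two values count as about the same.

Now take ωB97X-D/def2-SVP. Here the step has a barrier that comes to 26.8 kcal/mol above the reactant at its lowest located minimum, in electronic energy at ωB97X-D/def2-SVP//B3LYP-D3(BJ)/def2-SVP in the gas phase. With it goes a reaction energy of -35.9 kcal/mol between the reactant and the product, each at its lowest located minimum, in electronic energy at ωB97X-D/def2-SVP//B3LYP-D3(BJ)/def2-SVP in the gas phase. Set against B3LYP-D3(BJ)/def2-SVP, ωB97X-D/def2-SVP//B3LYP-D3(BJ)/def2-SVP moves the barrier, counted from the reactant at its lowest located minimum, by 0.4 kcal/mol: the two values count as about the same; both barriers are in electronic energy in the gas phase.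

Two levels remain, M06-2X/6-311+G(d,p) and M06-2X/def2-TZVP, and you take them in that order. The former yields a barrier that comes to 26.0 kcal/mol above the reactant at its lowest located minimum, in electronic energy at M06-2X/6-311+G(d,p)//B3LYP-D3(BJ)/def2-SVP in the gas phase. Its figure for the two ends is a reaction energy of -35.5 kcal/mol between the reactant and the product, each at its lowest located minimum, in electronic energy at M06-2X/6-311+G(d,p)//B3LYP-D3(BJ)/def2-SVP in the gas phase. Set against B3LYP-D3(BJ)/def2-SVP, M06-2X/6-311+G(d,p)//B3LYP-D3(BJ)/def2-SVP lowers the barrier, counted from the reactant at its lowest located minimum, by 1.2 kcal/mol; both barriers are in electronic energy in the gas phase.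

And the remaining level? You find a barrier that comes to 26.4 kcal/mol above the reactant at its lowest located minimum, in electronic energy at M06-2X/def2-TZVP//B3LYP-D3(BJ)/def2-SVP in the gas phase. Alongside stands a reaction energy of -34.6 kcal/mol between the reactant and the product, each at its lowest located minimum, in electronic energy at M06-2X/def2-TZVP//B3LYP-D3(BJ)/def2-SVP in the gas phase. Set against B3LYP-D3(BJ)/def2-SVP, M06-2X/def2-TZVP//B3LYP-D3(BJ)/def2-SVP moves the barrier, counted from the reactant at its lowest located minimum, by 0.8 kcal/mol: the two values count as about the same; both barriers are in electronic energy in the gas phase.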